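`CCCc1cc[c:8](-[c:9]2[n:6][o:7][c:1](=O)[o:5]2)s1`

Start with what sits on the atoms that matter. C8 is a carbon of a five-membered sulfur ring, right next to the sulfur, and the other carbon beside the sulfur carries a propyl group. C8 is bonded to C9, and C9 belongs to a second five-membered ring, which runs C9, N6, O7, C1, O5 and back to C9. C9 is double-bonded to N6, N6 holds O7, and C1 carries a carbonyl oxygen between its two ring oxygens.

The step is drawn as `CCCc1cc[c:8](-[c:9]2[n:6][o:7][c:1](=O)[o:5]2)s1>>CCCc1cc[c:8]([N:6]=[C:9]=[O:5])s1.O=[C:1]=[O:7]`. The step drawn here, read from left to right, is a loss of carbon dioxide from a dioxazolone to an isocyanate (the Lossen type).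

Set the two sides against each other. C8-N6 forms, C8-C9 breaks, N6-O7 breaks and C1-O5 breaks. C9-O5 rises to a double bond and O7-C1 rises to a double bond. The sulfur ring ends up on N6 in `CCCc1ccc(N=C=O)s1`, and C1 leaves with O7 and its carbonyl oxygen as `O=C=O`.

How high is the climb for this step? Where does the count begin? How far does the number move with the method and with the surrounding medium?

Those answers need a footing: the level is ωB97M-V/def2-TZVP//B3LYP-D3(BJ)/def2-SVP in the gas phase, the energies are given in electronic energy and a barrier is counted from the reactant at its lowest located minimum, unless something else is named. The step has to clear a 44.0 kcal/mol barrier in electronic energy above the reactant at its lowest located minimum at ωB97M-V/def2-TZVP//B3LYP-D3(BJ)/def2-SVP in the gas phase.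

Now the start of the count. The minimum at the reactant end of the path is a starting point of its own, and from there the calculation has a 43.3 kcal/mol barrier in electronic energy above the minimum at the reactant end of the path at ωB97M-V/def2-TZVP//B3LYP-D3(BJ)/def2-SVP in the gas phase.

What happens when the structures stay put and the method changes? One set of structures, the saddle point and the minima on both sides as optimised at B3LYP-D3(BJ)/def2-SVP, gives a barrier in electronic energy above the reactant at its lowest located minimum in the gas phase of 40.4 kcal/mol at B3LYP-D3(BJ)/def2-SVP, 39.7 kcal/mol at B3LYP/6-31G(d), 39.3 kcal/mol at B3LYP-D3(BJ)/6-31G(d), 45.9 kcal/mol at M06-2X/6-311+G(d,p) and 44.0 kcal/mol at ωB97M-V/def2-TZVP.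

Each of the cheaper comparisons can be set beside the level of the geometries. From B3LYP-D3(BJ)/def2-SVP to B3LYP/6-31G(d)//B3LYP-D3(BJ)/def2-SVP the barrier, counted from the reactant at its lowest located minimum, moves by 0.7 kcal/mol: the two values count as about the same; both barriers are in electronic energy in the gas phase. Next, from B3LYP-D3(BJ)/def2-SVP to B3LYP-D3(BJ)/6-31G(d)//B3LYP-D3(BJ)/def2-SVP the barrier, counted from the reactant at its lowest located minimum, falls by 1.1 kcal/mol; both barriers are in electronic energy in the gas phase. Finally, from B3LYP-D3(BJ)/def2-SVP to M06-2X/6-311+G(d,p)//B3LYP-D3(BJ)/def2-SVP the barrier, counted from the reactant at its lowest located minimum, rises by 5.5 kcal/mol; both barriers are in electronic energy in the gas phase.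

What does a surrounding medium do to the climb? Two solvents come in, each with two models. The barrier, counted from the reactant at its lowest located minimum, moves by 0.5 kcal/mol on the way from the gas phase into a conductor-like polarizable continuum model of toluene, at B3LYP-D3(BJ)/def2-SVP, in electronic energy: the two values count as about the same. With the other model of that solvent, the barrier, counted from the reactant at its lowest located minimum, moves by 0.6 kcal/mol on the way from the gas phase into the SMD (solvation model based on density) continuum model of toluene, at B3LYP-D3(BJ)/def2-SVP, in electronic energy: the two values count as about the same. Turning to the second solvent, the barrier, counted from the reactant at its lowest located minimum, falls by 1.1 kcal/mol on the way from the gas phase into a conductor-like polarizable continuum model of acetonitrile, at B3LYP-D3(BJ)/def2-SVP, in electronic energy. And with its other model, the barrier, counted from the reactant at its lowest located minimum, falls by 1.2 kcal/mol on the way from the gas phase into the SMD (solvation model based on density) continuum model of acetonitrile, at B3LYP-D3(BJ)/def2-SVP, in electronic energy.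

Where does the step lead? The step shows a reaction energy that comes to -43.3 kcal/mol in electronic energy between the minima at the two ends of the path at B3LYP-D3(BJ)/def2-SVP in the gas phase. The step also shows a reaction energy that comes to -38.1 kcal/mol in electronic energy between the minima at the two ends of the path at ωB97M-V/def2-TZVP//B3LYP-D3(BJ)/def2-SVP in the gas phase.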